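A: Take `C[C:3]#[N+:1][C-:4](c1ccccc1)[CH:10]=[C:6](C)[CH3:2]>>C/[CH:3]=[N:1]/[C:4](c1ccccc1)=[CH:10]\[C:6](C)=[CH2:2]`. H2-C3 has to form and H2-C2 has to break.

B: Where do those atoms sit?

A: C2 is one of the two methyl carbons on C6, and C6 is double-bonded to C10. C10 is bonded to C4, which also carries the phenyl ring and is bonded to N1. N1 is bonded to C3, which carries a third methyl group. So H2 has to pass from one end of that chain of atoms to the other.

B: And the bonds in between?

A: C2-C6 rises to a double bond, C6-C10 drops to a single bond, C10-C4 rises to a double bond, and N1-C3 drops from a triple to a double bond.

A: As drawn, from left to right, this step is a [1,6] shift of hydrogen from a methyl group, cis to the dipole on the far carbon of the vinyl group, to the nitrile carbon of a C-vinyl nitrile ylide, giving a 2-azatriene.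

B: Which structures are the energies built on?

A: The saddle point and the minima on both sides were optimised at B3LYP-D3(BJ)/def2-SVP. Every other level is a single point on those structures.

B: Then what is open is this: how far does the barrier of this step differ from level to level? And the reaction energy?

A: Let me fix the terms: unless something else is named, barriers are counted from the reactant at its lowest located minimum and given in electronic energy, in the gas phase, at B3LYP-D3(BJ)/def2-SVP.

B: Begin with the change of basis set.

A: In electronic energy in the gas phase, the change from B3LYP-D3(BJ)/def2-SVP to B3LYP-D3(BJ)/def2-TZVP//B3LYP-D3(BJ)/def2-SVP raises the barrier, counted from the reactant at its lowest located minimum, by 1.5 kcal/mol.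

B: And the change of functional, with the basis set kept?

A: In electronic energy in the gas phase, the change from B3LYP-D3(BJ)/def2-SVP to PBE0-D3(BJ)/def2-SVP//B3LYP-D3(BJ)/def2-SVP lowers the barrier, counted from the reactant at its lowest located minimum, by 1.7 kcal/mol.

B: What are the barriers themselves, level by level?

A: Keeping the structures of the saddle point and of the minima on both sides as B3LYP-D3(BJ)/def2-SVP gave them, the barrier in electronic energy above the reactant at its lowest located minimum in the gas phase is 11.0 kcal/mol at B3LYP-D3(BJ)/def2-SVP, 12.5 kcal/mol at B3LYP-D3(BJ)/def2-TZVP and 9.3 kcal/mol at PBE0-D3(BJ)/def2-SVP.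

B: Now the reaction energy, from the reactant to the product.

A: The step as drawn has a reaction energy that comes to -18.6 kcal/mol in electronic energy between the reactant and the product, each at its lowest located minimum at B3LYP-D3(BJ)/def2-SVP in the gas phase.

B: And with the basis set changed?

A: The calculation arrives at a reaction energy that comes to -19.5 kcal/mol in electronic energy between the reactant and the product, each at its lowest located minimum at B3LYP-D3(BJ)/def2-TZVP//B3LYP-D3(BJ)/def2-SVP in the gas phase.

B: And the third level?

A: There the step has a reaction energy that comes to -18.5 kcal/mol in electronic energy between the reactant and the product, each at its lowest located minimum at PBE0-D3(BJ)/def2-SVP//B3LYP-D3(BJ)/def2-SVP in the gas phase.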